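`C[c:7]1[n:6][cH:4][cH:1][n:3][n:2]1.CS[C:8](C)=[CH2:9]>>CS[C@@:8]1(C)[C@@H:1]2[CH:4]=[N:6][C@@:7](C)([N:2]=[N:3]2)[CH2:9]1`

`C[c:7]1[n:6][cH:4][cH:1][n:3][n:2]1.C[C:8](C)=[CH2:9]>>C[C@:7]12[N:6]=[CH:4][C@H:1]([N:3]=[N:2]1)[C:8](C)(C)[CH2:9]2`

Read from left to right, both reactions drawn here are of one class: each is a Diels-Alder reaction of an azine with an alkene or allene.

The methylthio member and the methyl member start from the same azine, a six-membered ring of C1, C4, N6, C7, N2 and N3, with a methyl group on C7 and a hydrogen on each of C1 and C4. Each partner is an alkene whose methylene end, C9, is double-bonded to C8, and C8 bears a methyl group in both. In both reactions two bonds form, C7-C9 and C1-C8, and these join the alkene across the ring. No bond breaks as drawn. N2-N3 and N6-C4 each rise to a double bond, C9-C8 drops to a single bond, and C7-N2, N3-C1, C7-N6 and C4-C1 each drop to a single bond. The one group that is changed is the other substituent on C8: a methylthio group, attached through sulfur, in the methylthio member, and a methyl group in the methyl member. It sits directly on C8, an atom that gains a bond in C1-C8. Each product is a bicycle with C1 and C7 as bridgeheads, linked by three two-atom bridges: N3 and N2, C4 and N6, C8 and C9.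

The kind of energy and the medium stay the same throughout: electronic energy, in the gas phase; each structure is the one optimised at B3LYP-D3(BJ)/def2-SVP, whatever the level of its energy; two barriers that lie 1.0 kcal/mol or less apart count as too close to call; for either member a barrier is the height above the separated molecules. The barriers at B3LYP-D3(BJ)/def2-SVP are 18.3 kcal/mol for the methylthio member and 17.6 kcal/mol for the methyl member; at 0.7 kcal/mol apart the two are too close to call. At ωB97M-V/def2-TZVP the calculation gives 22.7 kcal/mol for the methylthio member and 20.9 kcal/mol for the methyl member; the methyl member's is the lower by 1.8 kcal/mol. From B3LYP-D3(BJ)/def2-SVP to ωB97M-V/def2-TZVP the methylthio member's barrier moves by +4.4 kcal/mol and the methyl member's by +3.3 kcal/mol; taken as the methyl member's barrier less the methylthio member's, the gap is -0.7 kcal/mol at B3LYP-D3(BJ)/def2-SVP and -1.8 kcal/mol at ωB97M-V/def2-TZVP, a move of 1.1 kcal/mol. Over 319 counted pairs, made of 277 reactions of this class, 4.0 kcal/mol is the median size of a barrier's move and 0.6 kcal/mol that of a gap's; eight of ten gaps move by 1.6 kcal/mol or less; 193 of the pairs have a gap that is called at B3LYP-D3(BJ)/def2-SVP: at ωB97M-V/def2-TZVP the order is kept in 151 of these, turned round in 6 and too close to call in 36; this pair is among those counted. For a further pair of this class, what the gap is at B3LYP-D3(BJ)/def2-SVP serves as the estimate at ωB97M-V/def2-TZVP, and eight of ten stay within 1.6 kcal/mol of that; a barrier by itself moves by 4.0 kcal/mol in the median, at least twice as far as a gap (0.6 kcal/mol); the 1.6 kcal/mol comes from the spread of the gaps' moves and says nothing of the error of either level. This pair's own move of the gap, 1.1 kcal/mol, lies within the 1.6 kcal/mol that covers eight cases of ten; at B3LYP-D3(BJ)/def2-SVP the two are too close to call; at ωB97M-V/def2-TZVP the methyl member has the lower barrier.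

How often such an estimate holds was counted on some computed cases of the class; for further cases it may hold less often.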